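The case consists of three drawn reactants and two drawn products: `c1cc(/[CH:4]=[CH:3]/C(c2ccc(c(O)c2O)OC)=O)sc1C.C1[CH:6]=[CH:5][CH:2]=[CH:9]1.c1cc(Nc2c(=O)c(=O)c2Nc2ccccc2)ccc1>>[C@@H:6]12[C@@H:4](c3ccc(s3)C)[C@H:3](C(c3c(c(O)c(cc3)OC)O)=O)[C@@H:9]([CH:2]=[CH:5]1)C2.c1(ccccc1)Nc1c(=O)c(c1Nc1ccccc1)=O`. The reaction is a Diels-Alder reaction of an unsaturated carbonyl compound with a squaramide beside it. In the substrate, C3 and C4 are joined by a carbon-carbon double bond. C3 is attached to the carbonyl carbon of an aryl ketone, whose ring bears two hydroxyl groups and a methoxy group, and C4 bears a methylthiophene ring. The cyclopentadiene is a ring of five carbon atoms. Its double bonds are C6-C5 and C2-C9, joined through C5-C2. As drawn, C4-C6 and C3-C9 form. C3-C4, C6-C5 and C2-C9 drop to single bonds, and C5-C2 rises to a double bond. The diphenylsquaramide stands unchanged on both sides of the arrow. From these structures a reader can ask how high the barrier is and how long the two forming bonds are at the transition state.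

The forecaster was given the structures, the changing bonds, the method and the questions, and no number. It reasoned that the diphenylsquaramide would bind the carbonyl oxygen through its nitrogen-hydrogen groups. The forecaster judged that this contact and the ortho hydroxyl group would draw electron density from the enone and reduce the barrier. The forecaster reasoned as well that addition would sacrifice conjugation of the double bond with the thiophene ring and the aroyl group. It thought that the methylthiophene would make the enone less electrophilic. The forecaster concluded that the barrier would sit somewhat below the value with no squaramide present. Turning to the bonds, the forecaster reasoned that the largest acceptor coefficient would lie on the carbon remote from the carbonyl. It expected C4-C6 to be clearly the shorter of the two forming bonds and C3-C9 clearly the longer. The forecaster thought that binding at the carbonyl would add to this imbalance because charge would flow from the diene toward the oxygen. It reasoned that the thienyl group would tolerate developing positive character and would slightly restrain approach at C4, so the imbalance should be clear but not extreme.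

The structures and energies were obtained with OrbMol v2, a neural network potential. The potential was trained to match ωB97M-V/def2-TZVPD. A small network trained on related steps at the potential's target DFT level corrected both geometries and energies. Gas-phase electronic energy is meant, measured from the minimum at the start of the path; in that minimum the molecules form a single complex. The climb to the transition state comes out as an activation barrier of 20.1 kcal/mol. The blind forecast of 16.0 kcal/mol for the barrier turned out 4.1 kcal/mol too low. The reaction overall comes to a -16.4 kcal/mol reaction energy, from start to end of the path, with the products still together as one complex. Only one starting arrangement and conformer of the partners was followed.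

Bond orders are of Wiberg's kind, by GFN2-xTB. The alkene carbons of the substrate bear a bond order of 1.38 for C3-C4 at the saddle point. Those of the cyclopentadiene bear a bond order of 1.41 for C6-C5, a bond order of 1.40 for C5-C2 and a bond order of 1.50 for C2-C9. The two new bonds appear as C4-C6 measuring 1.57 Å in the path's last minimum and C3-C9 measuring 1.58 Å at the product end of the path. The bond at C6 shows a bond order of 0.37 for C4-C6 at the saddle point and C4-C6 measuring 2.08 Å in the transition structure. The forecast of 2.07 Å for C4-C6 lay 0.01 Å too short. C9 in turn has a bond order of 0.22 for C3-C9 and C3-C9 measuring 2.38 Å at the saddle. The guess of 2.55 Å for C3-C9 lay 0.17 Å too long. A hydrogen bond that is not drawn joins a hydrogen on nitrogen of the diphenylsquaramide to a carbonyl oxygen (two bonds from C3) at all three points. Not drawn is a hydrogen bond at all three points, from another hydrogen on nitrogen of the diphenylsquaramide to a carbonyl oxygen (two bonds from C3). The carbonyl group on the alkene lies away from the diene (exo), and the other approach is not told here.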